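`C[C@@H:8]1[C:2](=O)[CH:5]=[C:4]1c1c(F)c(F)c(F)c(F)c1F>>C/[CH:8]=[C:4](/c1c(F)c(F)c(F)c(F)c1F)[CH:5]=[C:2]=O`

`C[C@@H:8]1[C:2](=O)[CH:5]=[C:4]1c1cccc(C#N)c1>>C/[CH:8]=[C:4](/c1cccc(C#N)c1)[CH:5]=[C:2]=O`

The two reactions drawn here belong to one class: read from left to right, each is an electrocyclic ring opening of a cyclobutenone to a vinylketene.

The four-membered ring is the same in the pentafluorophenyl member and the 3-cyanophenyl member: a cyclobutenone, with a ketone and one carbon-carbon double bond in the ring. Its atoms run C2, C5, C4, C8. C2 is the carbonyl carbon, C5 bears one hydrogen and is double-bonded to C4, and C8 bears one hydrogen and a methyl group and closes the ring back to C2. C8 is a stereocentre in each reactant. In both reactions C2-C8 breaks and the ring opens. That is the one bond drawn as broken, and the drawing shows no bond forming between atoms that were apart. C2-C5 rises to a double bond, C4-C8 rises to a double bond, and C5-C4 drops to a single bond.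

The one group that is changed sits on C4. In the pentafluorophenyl member it is a benzene ring with fluorine on all five free ring carbons. In the 3-cyanophenyl member it is a benzene ring with a single cyano group, two ring positions from the carbon attached to C4. Either way, the group stands on an atom whose two ring bonds change order, next to C8, one end of the bond that breaks. The products are open-chain vinylketenes. C8, C4, C5 and C2 form an unbranched chain, with the methyl group on C8, the aryl group on C4 and the oxygen on C2.

Either member's barrier starts from the reactant at its lowest located minimum; gaps of 1.0 kcal/mol or less are left uncalled; each structure is the one optimised at B3LYP-D3(BJ)/def2-SVP, whatever the level of its energy; electronic energy and the gas phase hold for every barrier here.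

The barriers at M06-2X/def2-TZVP are 32.8 kcal/mol for the pentafluorophenyl member and 30.3 kcal/mol for the 3-cyanophenyl member; between the two lies a gap of 2.5 kcal/mol, the 3-cyanophenyl member being the lower.

At ωB97M-V/def2-TZVP the calculation gives 33.7 kcal/mol for the pentafluorophenyl member and 31.1 kcal/mol for the 3-cyanophenyl member: the 3-cyanophenyl member has the lower one, by 2.6 kcal/mol.

Between M06-2X/def2-TZVP and ωB97M-V/def2-TZVP the two barriers move by +0.9 kcal/mol (the pentafluorophenyl member) and +0.8 kcal/mol (the 3-cyanophenyl member); the gap, the 3-cyanophenyl member's barrier less the pentafluorophenyl member's, goes from -2.5 kcal/mol to -2.6 kcal/mol: a move of 0.1 kcal/mol.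

Over 350 counted pairs, made of 307 reactions of this class, the same change of level moves a barrier by 0.8 kcal/mol in the median and a pair's gap by 0.2 kcal/mol, sizes without sign; eight of ten gaps move by 0.4 kcal/mol or less; the order that is called at M06-2X/def2-TZVP, in 223 pairs, stands at ωB97M-V/def2-TZVP in 205, is turned round in none and is too close to call in 18; this pair is one of those counted.

With a further pair of the class in view, the gap at ωB97M-V/def2-TZVP is estimated as the gap at M06-2X/def2-TZVP, plus or minus 0.4 kcal/mol in eight cases of ten; against a gap's 0.2 kcal/mol, a barrier's own median move is 0.8 kcal/mol: twice as much or more; these numbers leave aside how near either level comes to the truth.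

This pair's own move of the gap, 0.1 kcal/mol, lies within the 0.4 kcal/mol of eight in ten; and the order stands: the lower barrier is the 3-cyanophenyl member's at M06-2X/def2-TZVP and at ωB97M-V/def2-TZVP.

How often such an estimate holds was counted on some computed cases of the class; for further cases it may hold less often.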